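How does this step go, `N(C(=S)N1CCCCC1)C(/[CH:9]=[CH:6]/c1ccc(F)cc1)=O.[CH:2]1C[CH:3]=[CH:8][CH:5]=1.N(C1CCCCC1)C(=S)Nc1cc(cc(C(F)(F)F)c1)C(F)(F)F>>c1([C@H:6]2[C@@H:3]3[CH:8]=[CH:5][C@H:2]([C@@H:9]2C(NC(N2CCCCC2)=S)=O)C3)ccc(cc1)F.C(NC1CCCCC1)(Nc1cc(C(F)(F)F)cc(C(F)(F)F)c1)=S`, and how high is its barrier?

Two bonds have to form, C6-C3 and C9-C2, and the drawing shows none breaking outright. The rest is a shift among double bonds. C9-C6, the alkene of the substrate, becomes single. In the cyclopentadiene, C3-C8 becomes single, C5-C2 turns into a single bond, and C8-C5 rises to a double bond. In kind, the step is a Diels-Alder reaction of an unsaturated carbonyl compound with a thiourea beside it.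

Now look at what sits on the reacting atoms. C9 carries the carbonyl group, and the nitrogen on that carbonyl carries a thiocarbonyl group with a saturated nitrogen ring. C6 carries the fluorophenyl ring. C3 and C2 each bear one hydrogen and are joined to the methylene carbon of the cyclopentadiene, and in the product that carbon bridges them. The aryl cyclohexyl thiourea stands on both sides of the arrow, drawn unchanged. The two ends of the alkene bear different groups, and that raises questions. Do the two new bonds have the same length at the saddle point? How far has each double bond given up its character there? How large is the barrier, and where does the step finish? OrbMol v2 (a neural network potential) supplied energies and coordinates. The potential imitates ωB97M-V with def2-TZVPD. A small network trained on similar steps at the potential's target DFT level corrected both geometries and energies.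

Take the two new bonds at the transition state. C6-C3 at the saddle point, 2.13 Å, is shorter than C9-C2, 2.28 Å. Against that stand C6-C3 at 1.57 Å at the end of the path and C9-C2 at 1.56 Å at the product end of the path.

A word on the measure of bonding: Wiberg bond orders are those of GFN2-xTB. How much bonding do the two new contacts carry at the transition state? There the structure has a bond order of 0.36 for C6-C3 at the saddle and a bond order of 0.27 for C9-C2. And the double bonds of the reactants? The alkene of the substrate shows a bond order of 1.41 for C9-C6 at the saddle point. The cyclopentadiene shows a bond order of 1.44 for C3-C8, a bond order of 1.40 for C8-C5 and a bond order of 1.48 for C5-C2.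

Now to the energy. In what comes next, values are gas-phase electronic energy, counted from the starting minimum; in that minimum the molecules lie together as a single complex. How high is the step? It has a barrier of 18.4 kcal/mol. And where does it finish? The step comes out with an energy of reaction of -21.6 kcal/mol between the minima at either end, the products staying together as one complex. The barrier counts from one arrangement and conformer of the partners, and a lower one is not ruled out. A hydrogen bond that is not drawn joins a hydrogen on nitrogen of the aryl cyclohexyl thiourea to a carbonyl oxygen at all three points. The carbonyl group on the alkene lies under the diene (endo), and the other approach is not told here.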